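I start from the reactant, `N[CH:3]1[NH:7][C:6](=O)[CH2:9]1`. It is a ring of four atoms: C3, N7, C6 and C9. C3 carries an amino group outside the ring. C6 carries the oxygen. N7 sits between C3 and C6, and C9 is the methylene that joins C6 back to C3.

Now the products, `[H]/[N:7]=[CH:3]/N` and `O=[C:6]=[CH2:9]`. C3 and N7 leave in one fragment. C6 and C9 leave in the other. So two ring bonds go. C3-C9 breaks. N7-C6 breaks. The two ring bonds that stay change as well. C3-N7 rises to a double bond. C9-C6 rises to a double bond. One molecule comes apart into two, and the four reacting atoms form a ring of four at the transition state.

How high is the barrier? I have nothing of my own yet for this molecule. I can borrow from related reactions. By what are they related?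

The members of the class share this much: C3-C9 and N7-C6 break, and C9-C6 and C3-N7 change their bond order, from one reactant molecule, in the RGD1 data set, computed anew at B3LYP-D3(BJ)/def2-SVP. Nothing else is shared by rule. The numbers of the class are counted over the 40 reactions of this class from the RGD1 data set that we have computed anew, each with a path of our own that joins its two ends.

Before I borrow a number I fix the convention: barriers are counted from the minimum at the reactant end of the path; unless something else is named they are given in electronic energy, in the gas phase, at ωB97M-V/def2-TZVP//B3LYP-D3(BJ)/def2-SVP.

How close does such borrowing come? Tested on its own members, the card shows a mean absolute error of 11.5 kcal/mol for the card's own estimate of the barrier in electronic energy (the median of the other members), each member left out in turn. I keep that figure beside whatever comes next.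

Where is the middle of the class? The anchor is a median barrier of the class of 51.0 kcal/mol in electronic energy above the minimum at the reactant end of the path. At the bottom end of the spread stands a 10th-percentile barrier of the class of 37.8 kcal/mol.

Now to my molecule. For the barrier, the class card's estimate of 51.8 kcal/mol for the barrier in electronic energy above the minimum at the reactant end of the path at ωB97M-V/def2-TZVP//B3LYP-D3(BJ)/def2-SVP in the gas phase, made without this reaction, came out 1.7 kcal/mol too high.

What does this reaction's own path say? The calculation finds a 50.1 kcal/mol barrier in electronic energy above the minimum at the reactant end of the path at ωB97M-V/def2-TZVP//B3LYP-D3(BJ)/def2-SVP in the gas phase. From end to end it has a reaction energy of 20.4 kcal/mol in electronic energy between the minima at the two ends of the path at ωB97M-V/def2-TZVP//B3LYP-D3(BJ)/def2-SVP in the gas phase. As for where the top lies along the path, the saddle point is late.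

The lengths remain. Two bonds break, and I ask how long they are at the saddle points. For the first, the class has a median C3-C9 length of 1.87 Å at the transition states of the class, between a 10th-percentile C3-C9 length of 1.69 Å and a 90th-percentile C3-C9 length of 2.57 Å. For the second it has a median N7-C6 length of 2.20 Å.

What does the card make of my case? For the carbon-carbon bond, the class card's estimate of 1.85 Å for C3-C9 at the transition state, made without this reaction, came out 0.76 Å too short. For the bond from nitrogen, the class card's estimate of 2.26 Å for N7-C6 at the transition state, made without this reaction, came out 0.63 Å too long. The optimised saddle point of this reaction has C3-C9 at 2.61 Å and N7-C6 at 1.63 Å at the transition state.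

Which of the two breaking bonds has come further there? One convention is needed for that: bond orders are Wiberg bond orders in the IAO basis, at B3LYP-D3(BJ)/def2-SVP. On that footing, at the transition state, N7-C6 is less advanced than C3-C9.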